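Which groups sit on the reacting atoms, and what can be trusted from the drawing alone? Start with the reactions as drawn: `Fc1cccc([C:9]#[N+:3][O-:4])c1.C[C:1]#[C:2]CO>>C[c:1]1[c:9](-c2cccc(F)c2)[n:3][o:4][c:2]1CO` for the hydroxymethyl member and `Fc1cccc([C:9]#[N+:3][O-:4])c1.C[C:1]#[C:2]Br>>C[c:1]1[c:9](-c2cccc(F)c2)[n:3][o:4][c:2]1Br` for the bromo member. Both share the nitrile oxide `[O-:4][N+:3]#[C:9]c1cccc(F)c1`, whose carbon C9 carries the fluorophenyl ring. In both alkynes C1 carries a methyl group. Two bonds must form, C9-C1 and O4-C2. The product ring has five atoms: C1, C2, O4, N3 and C9. The one change stands on C2, an atom that gains a bond: a bromine atom in one member, a hydroxymethyl group in the other.

The drawing gives no energy. What can be argued from it alone? The forecaster reasoned that bromine on C2 would withdraw electrons from the triple bond and lower its empty orbital. It reasoned that this would strengthen the charge-transfer interaction with the dipole. The forecaster thought that C2 would bend out of linearity more readily. The hydroxymethyl group was thought to act essentially like an alkyl group with a polar tail. The forecaster expected the bromo member to have the lower barrier, and it guessed the size of the gap.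

Energies are given in electronic energy at ωB97M-V/def2-TZVP//B3LYP-D3(BJ)/def2-SVP in the gas phase and a barrier is counted from the separated molecules, unless something else is named. As to direction, the blind forecast that the bromo member would have the lower barrier does not hold: the barrier in electronic energy above the separated molecules at ωB97M-V/def2-TZVP//B3LYP-D3(BJ)/def2-SVP in the gas phase for the bromo member, 17.9 kcal/mol, is higher than that for the hydroxymethyl member, 13.7 kcal/mol. The blind forecast of 2.0 kcal/mol for the gap by which the bromo member would lie below the other, both barriers taken in electronic energy above the separated molecules at ωB97M-V/def2-TZVP//B3LYP-D3(BJ)/def2-SVP in the gas phase, came out 6.2 kcal/mol too large. What is the difference itself? The barrier in electronic energy above the separated molecules at ωB97M-V/def2-TZVP//B3LYP-D3(BJ)/def2-SVP in the gas phase of the hydroxymethyl member lies 4.2 kcal/mol below that of the bromo member.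

A barrier alone says nothing of the geometry. What does each transition state look like? The bond orders are of Wiberg's kind, in the IAO basis, at B3LYP-D3(BJ)/def2-SVP. The varied group stands on C2. The bond to ask about next is O4-C2, the one that closes on that atom. O4-C2 at the transition state of the bromo member, 2.30 Å, is shorter than that bond at the transition state of the hydroxymethyl member, 2.38 Å. What of C9-C1, at the methyl-bearing end of the alkyne? C9-C1 at the transition state of the hydroxymethyl member, 2.20 Å, is shorter than that bond at the transition state of the bromo member, 2.27 Å.

Lengths are one measure only. How far have the two forming bonds come in bond order? The mean share of their change in bond order that the two forming bonds have made at the transition state of the bromo member, 19%, and that at the transition state of the hydroxymethyl member, 20%, are about the same. Where on the path does that place the saddle points? The transition state is early in both members. Are the two bonds level with each other in the bromo member? At the transition state of the bromo member, C9-C1 and O4-C2 are about equally far along. How evenly do the bonds change in the two members? The synchronicity at the transition state of the hydroxymethyl member, 0.84, is smaller than that at the transition state of the bromo member, 0.93.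

Where does the step end? The reaction energy in electronic energy between the separate, relaxed molecules of the two sides at ωB97M-V/def2-TZVP//B3LYP-D3(BJ)/def2-SVP in the gas phase for the bromo member, -85.3 kcal/mol, is lower than that for the hydroxymethyl member, -82.9 kcal/mol. One more check remains: how do the two barriers stand at the level used for the geometries? The barrier in electronic energy above the separated molecules at B3LYP-D3(BJ)/def2-SVP in the gas phase for the bromo member, 14.5 kcal/mol, is higher than that for the hydroxymethyl member, 9.0 kcal/mol.

And does the C9-C1 distance at the transition state go along with the barrier in this pair?

In this pair the lower barrier in electronic energy above the separated molecules at ωB97M-V/def2-TZVP//B3LYP-D3(BJ)/def2-SVP in the gas phase goes with the shorter C9-C1 distance at the transition state.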